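`CO[C@@H:5]1[C:3](=O)[CH:8]=[C:4]1c1ccccc1F`

A methoxy group and a hydrogen sit on C5, the one saturated carbon of the ring and the stereocentre of the reactant; an ortho-fluorophenyl group sits on its neighbour C4, and a carbonyl oxygen on its other neighbour C3. The reaction as drawn is `CO[C@@H:5]1[C:3](=O)[CH:8]=[C:4]1c1ccccc1F>>CO/[CH:5]=[C:4](\c1ccccc1F)[CH:8]=[C:3]=O`. As drawn, from left to right, this step is an electrocyclic ring opening of a cyclobutenone to a vinylketene.

The reactant, `CO[C@@H:5]1[C:3](=O)[CH:8]=[C:4]1c1ccccc1F`, has a four-membered carbocycle. Around this ring, C3 is bonded to C5 and to C8, C8 carries one hydrogen and is double-bonded to C4, and C4 is joined to C5 by a single bond. The ring therefore holds a ketone at C3 and a carbon-carbon double bond between C8 and C4, and the carbonyl carbon links the alkene carbon C8 to the methoxy-bearing C5. One bond breaks: C3-C5, the ring bond between the carbonyl carbon and the methoxy-bearing carbon. No atom leaves or joins, so reactant and product are isomers. C8-C4 drops to a single bond. C4-C5 rises to a double bond, and C3-C8 rises to a double bond. The product, `CO/[CH:5]=[C:4](\c1ccccc1F)[CH:8]=[C:3]=O`, is an open chain in which C3 bears two double bonds, one to oxygen and one to C8, as the ketene unit. C5 has lost its stereocentre and now bears the methoxy group, its hydrogen and the new double bond to C4. The ortho-fluorophenyl group stays on C4, drawn on the same side of that new double bond as the methoxy group.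

On geometries from B3LYP-D3(BJ)/def2-SVP throughout: electronic energies in the gas phase, with barriers from the reactant at its lowest located minimum. At B3LYP-D3(BJ)/def2-SVP this step's barrier is 23.1 kcal/mol, at ωB97M-V/def2-TZVP 27.4 kcal/mol: a move by +4.3 kcal/mol. Of its class 578 steps are computed alike: for them that move has a median of +3.4 kcal/mol, and eight of ten lie between +2.4 kcal/mol and +4.4 kcal/mol: this step lies inside that span. A next step of this class computed alike: its barrier at B3LYP-D3(BJ)/def2-SVP plus the class's median, give or take 1.0 kcal/mol, is what to expect at ωB97M-V/def2-TZVP: it held in eight of ten or more of these steps. This step's own sum, 26.5 kcal/mol, misses its barrier at ωB97M-V/def2-TZVP by 0.9 kcal/mol: within the allowance.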